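Start at the reactant end of the path, where no bond has begun to change: two partners, still unconnected. As drawn, `F[C:7][F:5].F[C:9]#[C:1]c1ccccc1>>F[C@:7]1([F:5])[C:9](F)=[C:1]1c1ccccc1`.

As drawn, from left to right, this step is an addition of a singlet carbene to an alkyne (a cyclopropene forms).

Inventory of the left side, so I never have to redo it. The carbene is `F[C:7][F:5]`, difluorocarbene: a single carbon, C7, and two fluorines, one of them labelled F5. C7 has those two neighbours and nothing else, with no hydrogen and no carbon on it. The alkyne is `F[C:9]#[C:1]c1ccccc1`, and its two ends carry different groups. C9 bears a fluorine directly, and its other neighbour is C1, across the triple bond. C1 bears the phenyl ring directly, and its other neighbour is C9. Keep the labels straight: C9 is the fluorine end, C1 is the phenyl end. Neither alkyne carbon has a hydrogen.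

Now the right side. The product is `F[C:9]1=[C:1](c2ccccc2)[C:7]1(F)[F:5]`. Going through it atom by atom, C7 has four neighbours: the two fluorines it came with, C9 and C1. C9 keeps its fluorine, C1 keeps its phenyl ring, and C9 and C1 are still bonded to each other. The new ring in the product is three-membered, and its double bond is one of the ring bonds.

Bond bookkeeping. Two bonds form, C7-C9 and C7-C1, and C7 is the carbon that makes both of them, in the same step as drawn. Nothing breaks as drawn. C9-C1 is drawn triple on the left and double on the right, so it remains a bond, with a different drawn order. The phenyl ring is drawn alike on both sides, and neither new bond is to one of its carbons' ring partners; its link to C1 is drawn alike as well.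

So the groups at the reacting atoms, as drawn: two fluorines at C7, one fluorine at C9, a phenyl ring at C1, and no hydrogen at any of the three.

Counted from the complex of the two partners, the energies are electronic, at B3LYP-D3(BJ)/def2-SVP in the gas phase; how far a bond has come is measured by the share made of its change in Wiberg bond order from end to end of the path. 1.8 kcal/mol is the barrier, -61.0 kcal/mol the reaction energy. At the saddle point C7-C9 measures 2.27 Å (bond order 0.21) and C7-C1 measures 2.71 Å (bond order 0.14). There the two forming bonds have come 16% of their way on the mean; in its class, 207 steps computed alike, the median is 27% and eight of ten lie between 20% and 36%: this step lies under the lower end of that span. These steps split at their median reaction energy, -55.8 kcal/mol: the more downhill half has its saddle points at a median of 25%, the other half at 32%: in this class the bonds have come less far at the saddle points of the more downhill steps; this step is of the more downhill half. Three classes computed alike, in the order of their median reaction energies, each with that median and with the median of how far the bonds have come at its saddle points: this step's own class, 207 steps: -55.8 kcal/mol, 27%; 246 steps of the kind a retro-Diels-Alder loss of carbon dioxide from the bicyclic adduct of a 2-pyrone and an alkene: -9.5 kcal/mol, 54%; 648 steps of the kind a [1,5]-sigmatropic hydrogen shift: -1.4 kcal/mol, 49%. On a next step of this step's class allow for 9 points to either side of the class's median: eight of ten or more of its steps lie within that; less far the more downhill that next step is.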